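The forecaster thought of the silicon the moment it saw the structures. The step as drawn is `Clc1ccccc1[C:5](=[O:6])/[CH:2]=[CH:3]\[O:1][SiH3:9]>>Clc1ccccc1/[C:5]([O:6][SiH3:9])=[CH:2]/[CH:3]=[O:1]`. As drawn, from left to right, this step is a 1,5-shift of a silyl group between the two oxygens of a silyl enol ether of a 1,3-dicarbonyl compound.

What can be read off the two sides? On the left, Si9 sits on O1, and O1 is joined to C3. C3 is doubly bonded to C2, C2 is joined to C5, and C5 carries the chlorinated aryl ring and the carbonyl oxygen O6. On the right, Si9 sits on O6. O6-Si9 forms and O1-Si9 breaks. Along the chain, C5-C2 rises to a double bond and C2-C3 drops to a single bond. C3-O1 rises to a double bond and O6-C5 drops to a single bond.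

How high should the barrier be? The forecaster pictured a cyclic transition state in which silicon would be held by two partial bonds to the oxygens. It argued that the reorganisation of electrons should be mild and that silicon would expand its coordination readily. The small silyl group was expected to offer no resistance. The forecaster judged that the barrier should stay well below the cost of a carbon-centred shift.

What should the transition state look like? The forecaster judged the two sides to be close in energy. It reasoned that the chlorine would twist the aryl ring out of conjugation on both sides. The forecaster concluded that such a balance would give a central transition state. It expected both partial silicon-oxygen bonds to be stretched past a normal single bond and to reach roughly the same length. The bond to O6 was expected to be slightly shorter than the bond to O1.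

How high does the calculation put the barrier? Unless something else is named, an energy here is an enthalpy at ωB97M-V/def2-TZVP on geometries from B3LYP-D3(BJ)/def2-SVP in the gas phase, and a barrier is counted from the reactant at its lowest located minimum. Between the two sides the calculation has a reaction energy in enthalpy between the separate, relaxed molecules of the two sides at ωB97M-V/def2-TZVP//B3LYP-D3(BJ)/def2-SVP in the gas phase that comes to 1.4 kcal/mol. For the climb itself, on the geometries optimised at B3LYP-D3(BJ)/def2-SVP, the saddle point's and those of the minima on both sides, the barrier in enthalpy above the reactant at its lowest located minimum in the gas phase comes to 5.0 kcal/mol at B3LYP-D3(BJ)/def2-SVP, 5.1 kcal/mol at M06-2X/6-31G(d), 3.7 kcal/mol at PBE0-D3(BJ)/def2-SVP, 4.0 kcal/mol at PBE0-D3(BJ)/def2-TZVP and 5.5 kcal/mol at ωB97M-V/def2-TZVP. The blind forecast of 19.0 kcal/mol for the barrier in enthalpy above the reactant at its lowest located minimum at ωB97M-V/def2-TZVP//B3LYP-D3(BJ)/def2-SVP in the gas phase was 13.5 kcal/mol too high.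

What does a continuum medium do to that climb? Going from the gas phase to a conductor-like polarizable continuum model of acetonitrile at B3LYP-D3(BJ)/def2-SVP, in electronic energy, lowers the barrier, counted from the reactant at its lowest located minimum, by 1.1 kcal/mol. With the other continuum model, going from the gas phase to the SMD (solvation model based on density) continuum model of acetonitrile at B3LYP-D3(BJ)/def2-SVP, in electronic energy, lowers the barrier, counted from the reactant at its lowest located minimum, by 1.3 kcal/mol. The second medium comes next: going from the gas phase to a conductor-like polarizable continuum model of toluene at B3LYP-D3(BJ)/def2-SVP, in electronic energy, moves the barrier, counted from the reactant at its lowest located minimum, by 0.6 kcal/mol, which counts as about the same. Again with the other continuum model, going from the gas phase to the SMD (solvation model based on density) continuum model of toluene at B3LYP-D3(BJ)/def2-SVP, in electronic energy, moves the barrier, counted from the reactant at its lowest located minimum, by 0.5 kcal/mol, which counts as about the same.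

Where does silicon stand between its two oxygens? The calculation brackets the exchange with O1-Si9 at 1.72 Å at the reactant end of the path and O6-Si9 at 1.72 Å at the product end of the path. The optimised transition state has O6-Si9 at 1.90 Å at the transition state. The forecast of 1.91 Å for O6-Si9 was 0.01 Å too long, which counts as a hit. For the bond that breaks, the same structure has O1-Si9 at 1.90 Å. The forecast of 1.97 Å for O1-Si9 was 0.07 Å too long, which counts as a hit.

What do the electrons do around silicon and along the chain? Charges are IAO charges and bond orders are Wiberg bond orders in the IAO basis, at B3LYP-D3(BJ)/def2-SVP. Silicon holds O6-Si9 with a bond order of 0.47 at the transition state and O1-Si9 with a bond order of 0.47. The carbon chain shows C5-C2 with a bond order of 1.33 and C2-C3 with a bond order of 1.39. The two carbon-oxygen bonds of the chain show C3-O1 with a bond order of 1.42 and O6-C5 with a bond order of 1.37. For O6 the calculation pairs -0.44 e on O6 at the reactant end of the path with -0.47 e on O6 at the transition state. For O1 it pairs -0.52 e on O1 at the reactant end of the path with -0.45 e on O1 at the transition state. For Si9 it pairs 0.87 e on Si9 at the reactant end of the path with 0.85 e on Si9 at the transition state.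

Is there one event along the path, or several? Along the path the bonds change in one stage.

Where on that path does the transition state stand? O6-Si9 stands at 62% of its change in bond order at the transition state, and O1-Si9 stands at 40% of its change in bond order. The two forming and breaking bonds have made 51% of their change in bond order on average. The calculation adds a synchronicity of 0.79 at the transition state. The blind forecast that the transition state would be central holds: the saddle point is central.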